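I start from the drawing: `FC(F)C1(C(F)F)CC[C:3](=[O+:9][O-:8])CC1>>FC(F)C1(C(F)F)CC[C:3]2(CC1)[O:8][O:9]2`. C3 is a member of a six-membered carbocycle. Two ring methylene groups flank it, one on each side. The ring carbon opposite C3 carries two difluoromethyl groups. C3 has a double bond to O9. O9 has a formal positive charge and is bonded to O8, which has a formal negative charge. On the right of the arrow, C3, O8 and O9 make a three-membered ring, and C3 is a spiro centre shared by both rings. C3-O8 forms. C3-O9 drops to a single bond. O8 and O9 stay bonded to each other, and both formal charges are gone. One molecule stands on each side of the arrow.

As drawn, from left to right, this step is a closure of a carbonyl oxide to a dioxirane.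

How high is the saddle point between these two ends? How far does that number move when I change the kind of energy? From which minimum do I count it? Where does the step end up?

I need an energy now. What follows is electronic energy at ωB97M-V/def2-TZVP on geometries from B3LYP-D3(BJ)/def2-SVP in the gas phase, with each barrier counted from the reactant at its lowest located minimum, wherever nothing else is named.

I commit to the bare electronic number: the climb comes out as a 19.7 kcal/mol barrier at ωB97M-V/def2-TZVP//B3LYP-D3(BJ)/def2-SVP in the gas phase, in electronic energy, above the reactant at its lowest located minimum. With zero-point energy included, I have an 18.7 kcal/mol barrier at ωB97M-V/def2-TZVP//B3LYP-D3(BJ)/def2-SVP in the gas phase, in electronic energy with zero-point energy, above the reactant at its lowest located minimum. Enthalpy is next, and I write down an 18.4 kcal/mol barrier at ωB97M-V/def2-TZVP//B3LYP-D3(BJ)/def2-SVP in the gas phase, in enthalpy, above the reactant at its lowest located minimum. The barrier, counted from the reactant at its lowest located minimum, falls by 1.3 kcal/mol when enthalpy takes the place of electronic energy at B3LYP-D3(BJ)/def2-SVP in the gas phase.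

The next quantity is the activation term that enters the rate constant of a step: the gap between the saddle point and the reactant at a set temperature and pressure, once the thermal motion of both is counted. For this step I write down a 19.1 kcal/mol barrier at ωB97M-V/def2-TZVP//B3LYP-D3(BJ)/def2-SVP in the gas phase, in free energy (harmonic, 1 atm), above the reactant at its lowest located minimum. The barrier, counted from the reactant at its lowest located minimum, moves by 0.6 kcal/mol when free energy (harmonic, 1 atm) takes the place of electronic energy at B3LYP-D3(BJ)/def2-SVP in the gas phase: the two values count as about the same.

Now the low modes. Handling them after Grimme, I have an 18.9 kcal/mol barrier at ωB97M-V/def2-TZVP//B3LYP-D3(BJ)/def2-SVP in the gas phase, in free energy (low modes after Grimme, 1 atm), above the reactant at its lowest located minimum. The barrier, counted from the reactant at its lowest located minimum, moves by 0.8 kcal/mol when free energy (low modes after Grimme, 1 atm) takes the place of electronic energy at B3LYP-D3(BJ)/def2-SVP in the gas phase: the two values count as about the same.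

The standard state is my last change of kind. I take the harmonic treatment, with a 19.1 kcal/mol barrier at ωB97M-V/def2-TZVP//B3LYP-D3(BJ)/def2-SVP in the gas phase, in free energy (harmonic, 1 M), above the reactant at its lowest located minimum. Then I take the low-mode treatment, with an 18.9 kcal/mol barrier at ωB97M-V/def2-TZVP//B3LYP-D3(BJ)/def2-SVP in the gas phase, in free energy (low modes after Grimme, 1 M), above the reactant at its lowest located minimum.

So far every count has started at the reactant at its lowest located minimum. The minimum at the reactant end of the path is a starting point of its own. The climb here is a 20.7 kcal/mol barrier at ωB97M-V/def2-TZVP//B3LYP-D3(BJ)/def2-SVP in the gas phase, in electronic energy, above the minimum at the reactant end of the path.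

Now I turn to where the step leads. I get a reaction energy of -18.5 kcal/mol at B3LYP-D3(BJ)/def2-SVP in the gas phase, in electronic energy, between the minima at the two ends of the path. The step has a reaction energy of -22.7 kcal/mol at ωB97M-V/def2-TZVP//B3LYP-D3(BJ)/def2-SVP in the gas phase, in electronic energy, between the minima at the two ends of the path.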